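I start at the reactant end, with all four ring bonds in place. The step as drawn is `C[C:1]1(C)[CH2:7][C:4](=O)[N:6]1c1ccncc1>>C[C:1](C)=[CH2:7].O=[C:4]=[N:6]c1ccncc1`. The step drawn here, read from left to right, is a [2+2] cycloreversion of a beta-lactam to an alkene and an isocyanate.

I read the ring atom by atom. C1 carries two methyl groups and is joined to C7, a methylene carbon. C7 is joined to C4, the carbonyl carbon. C4 is joined to N6. N6 closes the ring back to C1, and N6 also carries the pyridine ring through one of its carbons. So the ring has four members: C1, C7, C4 and N6.

Now the right side of the arrow. C1 and C7 sit in the alkene, with the two methyl groups still on C1. C4 and N6 sit in the isocyanate, with the oxygen still on C4 and the pyridine ring still on N6. Two bonds break: C7-C4 and C1-N6. C7-C1 rises to a double bond. N6-C4 rises to a double bond. That settles the bookkeeping. Two things stay open for me: where the transition state lies, and how the two breaks are timed. I will settle each one as I walk the path from the reactant end to the product end.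

I fix my terms now. What follows is electronic energy at B3LYP-D3(BJ)/def2-SVP in the gas phase, with each barrier counted from the minimum at the reactant end of the path, wherever nothing else is named. For the two breaking bonds, by bond order is meant the Wiberg bond order in the IAO basis.

I begin with C1-N6 and C7-C4. At 2% of the stretch of the path in which the bonds change, the electronic energy at B3LYP-D3(BJ)/def2-SVP in the gas phase is 20.1 kcal/mol above the minimum at the reactant end of the path, with C7-C4 at 1.51 Å (bond order 0.94), C1-N6 at 1.72 Å (0.82).

Do C1-N6 and C7-C4 change together or one after the other? Along the path C1-N6 changes before C7-C4. Along the path the bonds change in one stage. I pin this down for C1-N6 and then for C7-C4. C1-N6 reaches half of its change at 42% of the stretch of the path in which the bonds change. C7-C4 reaches half of its change at 70% of that stretch.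

Where does the transition state lie? The transition state is reached at 67% of that stretch.

How far have C7-C4 and C1-N6 changed there? At the transition state the two breaking bonds stand, on average, at 67% of their change in bond order; under 40% counts as early and over 60% as late, so it is late; the per cent of the stretch measures something else, the place on the way.

Which of the two has come further at that place? C1-N6 is further along than C7-C4 at the transition state.

How high is the barrier at the transition state? The calculation finds a barrier that comes to 47.4 kcal/mol above the minimum at the reactant end of the path, in electronic energy at B3LYP-D3(BJ)/def2-SVP in the gas phase. Beside it stands a barrier that comes to 50.4 kcal/mol above the minimum at the reactant end of the path, in electronic energy at ωB97M-V/def2-TZVP//B3LYP-D3(BJ)/def2-SVP in the gas phase.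

I return to C7-C4 and C1-N6 once more. At 97% of the stretch of the path in which the bonds change, the electronic energy at B3LYP-D3(BJ)/def2-SVP in the gas phase is 36.4 kcal/mol above the minimum at the reactant end of the path, with C7-C4 at 2.32 Å (bond order 0.11), C1-N6 at 2.63 Å (0.00). The path goes on beyond the point at 97% of that stretch: the energy there is still 21.9 kcal/mol above the minimum at the product end of the path. The calculation gives a 14.5 kcal/mol reaction energy between the minima at the two ends of the path, in electronic energy at B3LYP-D3(BJ)/def2-SVP in the gas phase.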